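A: On seeing `CC(C)(C)/[CH:1]=[CH:3]/[CH2:2][O:6][CH:8]=[CH2:9]`, the forecaster thought at once of a six-centre shift inside the chain C1, C3, C2, O6, C8, C9.
B: Let me read the bonds off the drawing for myself. O6-C2 breaks and C9-C1 forms. The product is `CC(C)(C)[C@@H:1]([CH2:9][CH:8]=[O:6])[CH:3]=[CH2:2]`, an aldehyde with a terminal vinyl group. Where does the tert-butyl group end up?
A: It stays on C1, the carbon that receives the new bond. The forecaster reasoned that bonding to a substituted carbon should cost something extra. It thought that a chair arrangement would keep that cost small. So the forecaster expected a barrier slightly above that of an unsubstituted allyl vinyl ether.
B: And the geometry at the saddle point?
A: The forecaster pictured a stretched oxygen-carbon bond and a carbon-carbon contact that would still be long. It reasoned that the group on C1 should push the new contact out a little further than usual.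
B: What about the position of the saddle point along the way?
A: The forecaster thought that bond breaking would run somewhat beyond bond making. It reasoned that gaining a carbonyl group should release heat, so the saddle point would not look like the product. The forecaster concluded that the transition state would be central.
B: Good, now the calculation. What does the ring look like?
A: The reacting atoms form a ring of six atoms in a chair, and the path runs in one stage. Take the new contact to begin with. The optimised saddle point has C9-C1 measuring 2.38 Å at the transition state, against C9-C1 measuring 1.54 Å at the product end of the path.
B: How does that sit with the forecast?
A: The blind forecast of 2.30 Å for C9-C1 at the transition state is 0.08 Å shorter than the calculated value and counts as a hit.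
B: Then the bond to oxygen.
A: It starts with O6-C2 measuring 1.43 Å at the reactant end of the path, and the saddle point shows O6-C2 measuring 1.97 Å at the transition state. On this length, the forecast of 1.93 Å for O6-C2 is 0.04 Å shorter than the calculated value and counts as a hit.
B: Lengths are one gauge. Do we have bond orders?
A: Yes, with a convention stated once: charges are IAO charges and bond orders are Wiberg bond orders in the IAO basis, at B3LYP-D3(BJ)/def2-SVP. The two bonds carry a bond order of 0.32 for C9-C1 at the transition state and a bond order of 0.39 for O6-C2.
B: And the four bonds of the frame between them?
A: On the enol ether side the computed structure has a bond order of 1.42 for C8-O6 and a bond order of 1.50 for C9-C8. On the allyl side it has a bond order of 1.43 for C2-C3 and a bond order of 1.48 for C3-C1.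
B: How far along is each of the two main bonds, as a share of its whole change?
A: C9-C1 has made 32% of its change in bond order, and O6-C2 has made 58% of its change in bond order. As the calculation has it, O6-C2 is further along than C9-C1 at the transition state.
B: And the mean of the two?
A: On average the two forming and breaking bonds stand at 45% of their change in bond order at the transition state. As to where the saddle point stands, the blind forecast that the transition state would be central holds: this is a central transition state.
B: Does oxygen pick up charge on the way?
A: The oxygen goes from a charge of -0.33 e on O6 at the reactant end of the path to a charge of -0.42 e on O6 at the transition state. For its partner carbon the values are a charge of -0.03 e on C2 at the reactant end of the path and a charge of -0.13 e on C2 at the transition state.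
B: Now the energies. Under which convention?
A: Here energies are given in enthalpy at ωB97M-V/def2-TZVP//B3LYP-D3(BJ)/def2-SVP in the gas phase, unless something else is named, and a barrier is counted from the minimum at the reactant end of the path. The step ends with a reaction energy of -15.8 kcal/mol in enthalpy between the minima at the two ends of the path at ωB97M-V/def2-TZVP//B3LYP-D3(BJ)/def2-SVP in the gas phase.
B: Does a surrounding medium touch the barrier?
A: For the polar case, going from the gas phase to the SMD (solvation model based on density) continuum model of acetonitrile at B3LYP-D3(BJ)/def2-SVP, in electronic energy, lowers the barrier, counted from the reactant at its lowest located minimum, by 1.1 kcal/mol. For the other medium, going from the gas phase to the SMD (solvation model based on density) continuum model of toluene at B3LYP-D3(BJ)/def2-SVP, in electronic energy, moves the barrier, counted from the reactant at its lowest located minimum, by 0.5 kcal/mol, which counts as about the same.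
B: How high is the climb itself?
A: The saddle point stands at a 31.3 kcal/mol barrier in enthalpy above the minimum at the reactant end of the path at ωB97M-V/def2-TZVP//B3LYP-D3(BJ)/def2-SVP in the gas phase.
B: And the verdict on the height?
A: The blind forecast of 29.0 kcal/mol for the barrier in enthalpy above the minimum at the reactant end of the path at ωB97M-V/def2-TZVP//B3LYP-D3(BJ)/def2-SVP in the gas phase lies 2.3 kcal/mol under the calculated value.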